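Student: When people quote "the barrier" for this loss of carbon dioxide, which number do they mean?

Tutor: Begin with the bonds, in the step `COC(=O)[C@@:9]12C[C@@H](C3CC3)[C@@H:4]([CH:2]=[CH:8]1)[O:1][C:3]2=O>>COC(=O)[C:9]1=[CH:8][CH:2]=[CH:4][C@H](C2CC2)C1.O=[C:3]=[O:1]`. C9-C3 and C4-O1 have to break, and no new bond forms. C3 and O1 leave as `O=[C:3]=[O:1]`, where O1-C3 rises to a double bond. In the ring that remains, C9-C8 rises to a double bond, C2-C4 rises to a double bond, and C8-C2 drops to a single bond. That ring is `COC(=O)[C:9]1=[CH:8][CH:2]=[CH:4][C@H](C2CC2)C1`, with the ester group on C9 and the cyclopropyl group still in place.

The step drawn here, read from left to right, is a retro-Diels-Alder loss of carbon dioxide from the bicyclic adduct of a 2-pyrone and an alkene.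

So much for the structures. Three questions are open now. How high is the saddle point above the start? Which kind of energy does that height use? From which point does the count run?

Unless something else is named, an energy here is an electronic energy at ωB97M-V/def2-TZVP on geometries from B3LYP-D3(BJ)/def2-SVP in the gas phase, and a barrier is counted from the reactant at its lowest located minimum. On that footing the step has a 35.9 kcal/mol barrier in electronic energy above the reactant at its lowest located minimum at ωB97M-V/def2-TZVP//B3LYP-D3(BJ)/def2-SVP in the gas phase.

Now walk along the kinds of energy. Zero-point energy is the energy of vibration that a molecule retains even at absolute zero. With that term included, the step has a 33.5 kcal/mol barrier in electronic energy with zero-point energy above the reactant at its lowest located minimum at ωB97M-V/def2-TZVP//B3LYP-D3(BJ)/def2-SVP in the gas phase. Enthalpy comes next, and here the step has a 33.9 kcal/mol barrier in enthalpy above the reactant at its lowest located minimum at ωB97M-V/def2-TZVP//B3LYP-D3(BJ)/def2-SVP in the gas phase. Next on the ladder stands a 33.0 kcal/mol barrier in free energy (harmonic, 1 atm) above the reactant at its lowest located minimum at ωB97M-V/def2-TZVP//B3LYP-D3(BJ)/def2-SVP in the gas phase. Seen as a shift, going from electronic energy to free energy (harmonic, 1 atm) at B3LYP-D3(BJ)/def2-SVP in the gas phase lowers the barrier, counted from the reactant at its lowest located minimum, by 2.9 kcal/mol. Another treatment of the low modes brings a 33.1 kcal/mol barrier in free energy (low modes after Grimme, 1 atm) above the reactant at its lowest located minimum at ωB97M-V/def2-TZVP//B3LYP-D3(BJ)/def2-SVP in the gas phase. A different standard state gives a 33.0 kcal/mol barrier in free energy (harmonic, 1 M) above the reactant at its lowest located minimum at ωB97M-V/def2-TZVP//B3LYP-D3(BJ)/def2-SVP in the gas phase. The same change of standard state, with the low modes treated the other way, gives a 33.1 kcal/mol barrier in free energy (low modes after Grimme, 1 M) above the reactant at its lowest located minimum at ωB97M-V/def2-TZVP//B3LYP-D3(BJ)/def2-SVP in the gas phase.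

That leaves the starting point. This step starts from a single molecule, so there is one reactant to count from. Yet the path has an end of its own, and the minimum there is a starting point in its own right. Counted from it, the step has a 35.7 kcal/mol barrier in electronic energy above the minimum at the reactant end of the path at ωB97M-V/def2-TZVP//B3LYP-D3(BJ)/def2-SVP in the gas phase.

Where does the step lead? The step has a -10.1 kcal/mol reaction energy in electronic energy between the minima at the two ends of the path at ωB97M-V/def2-TZVP//B3LYP-D3(BJ)/def2-SVP in the gas phase. The path shows a -14.8 kcal/mol reaction energy in electronic energy between the minima at the two ends of the path at B3LYP-D3(BJ)/def2-SVP in the gas phase.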